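`Fc1c(F)c(F)c([N:6]=[N+:4]=[N-:8])c(F)c1F.FC(F)[C:9]#[CH:1]`

When only the group on C9 of an alkyne changes, and the azide stays the same, which quantity moves along with the barrier?

What has to be known first is what is being compared. The difluoromethyl case is drawn as `Fc1c(F)c(F)c([N:6]=[N+:4]=[N-:8])c(F)c1F.FC(F)[C:9]#[CH:1]>>Fc1c(F)c(F)c(-[n:6]2[n:4][n:8][cH:1][c:9]2C(F)F)c(F)c1F`. One partner is the azide `[N-:8]=[N+:4]=[N:6]c1c(F)c(F)c(F)c(F)c1F`, the same molecule in all four members. The other is a terminal alkyne, here `[CH:1]#[C:9]C(F)F`, with C1 carrying hydrogen and C9 carrying the group that varies. Two bonds form, N6-C9 and N8-C1. The product, `Fc1c(F)c(F)c(-n2nncc2C(F)F)c(F)c1F`, holds a five-membered ring of three nitrogens and two carbons.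

What differs sits directly on a reacting atom: the group on C9, and nothing else. The other three alkynes are `[CH:1]#[C:9]c1ccoc1`, `[CH:1]#[C:9]c1ncco1` and `[CH:1]#[C:9]c1ccco1`. Drawn side by side, the four fall into two sets. The difluoromethyl group joins C9 through an open-chain carbon bearing two fluorines and a hydrogen. The 3-furyl, oxazol-2-yl and 2-furyl groups each join C9 through a carbon of a five-membered ring. Within that set, the neighbours of the ring atom on C9 differ: two ring carbons in the 3-furyl group, a carbon and the oxygen in the 2-furyl group, the oxygen and a nitrogen in the oxazol-2-yl group.

Does either grouping sort the barriers? A claim on barriers needs its terms stated. Energies are given in electronic energy at ωB97M-V/def2-TZVP//B3LYP-D3(BJ)/def2-SVP in the gas phase and a barrier is counted from the separated molecules, unless something else is named. One pair crosses the two sets, and there the barrier in electronic energy above the separated molecules at ωB97M-V/def2-TZVP//B3LYP-D3(BJ)/def2-SVP in the gas phase for the difluoromethyl member, 14.8 kcal/mol, is lower than that for the 3-furyl member, 17.0 kcal/mol. The other pair lies in the ring set, with oxygen bonded to the ring atom on C9 in both, and there the barrier in electronic energy above the separated molecules at ωB97M-V/def2-TZVP//B3LYP-D3(BJ)/def2-SVP in the gas phase for the oxazol-2-yl member, 15.3 kcal/mol, and that for the 2-furyl member, 16.1 kcal/mol, are about the same. The calculation finds a range of 2.2 kcal/mol between the lowest and the highest value of the barrier in electronic energy above the separated molecules at ωB97M-V/def2-TZVP//B3LYP-D3(BJ)/def2-SVP in the gas phase in the series.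

One number for the spread says nothing yet on what travels with it. A sceptic takes the candidates one at a time, and each has to be seen for all four members. How long is the forming bond to the varied carbon at the saddle point? In rising order of the length of N6-C9 at the transition state: the difluoromethyl member, 2.22 Å; the oxazol-2-yl member, 2.28 Å; the 3-furyl member, 2.33 Å, and the 2-furyl member, 2.34 Å, about the same. Does that length go along with the barrier here?

Among the four members, in every pair that differs in both, the lower barrier in electronic energy above the separated molecules at ωB97M-V/def2-TZVP//B3LYP-D3(BJ)/def2-SVP in the gas phase goes with the shorter N6-C9 distance at the transition state.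

Now the two ends of the reaction, the separate molecules on each side. In rising order of the reaction energy in electronic energy between the separate, relaxed molecules of the two sides at ωB97M-V/def2-TZVP//B3LYP-D3(BJ)/def2-SVP in the gas phase: the oxazol-2-yl member, -74.9 kcal/mol; the difluoromethyl member, -73.7 kcal/mol; the 2-furyl member, -71.6 kcal/mol, and the 3-furyl member, -71.1 kcal/mol, about the same. Does the reaction energy go along with the barrier here?

Among the four members, in every pair that differs in both, the lower barrier in electronic energy above the separated molecules at ωB97M-V/def2-TZVP//B3LYP-D3(BJ)/def2-SVP in the gas phase goes with the lower reaction energy between the separate, relaxed molecules of the two sides.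

The remaining questions need a convention of their own: by bond order is meant the Wiberg bond order in the IAO basis, by charge the IAO charge, at B3LYP-D3(BJ)/def2-SVP. How far have the two new bonds come at the transition state? The transition state is early in all four members. One member from each of the drawn sets can be checked in detail. N6-C9 stands at 20% of its change in bond order at the transition state of the difluoromethyl member, and N8-C1 stands at 25% of its change in bond order. N6-C9 stands at 17% of its change in bond order at the transition state of the 3-furyl member, and N8-C1 stands at 27% of its change in bond order.

One atom remains to be examined: C9, which bears the varied group. What charge does it carry at the saddle point? The calculation places a charge of -0.05 e on C9 at the transition state of the difluoromethyl member and a charge of -0.02 e on C9 at the transition state of the oxazol-2-yl member. In the two furyl members there stand a charge of -0.01 e on C9 at the transition state of the 2-furyl member and a charge of 0.01 e on C9 at the transition state of the 3-furyl member. Does the charge on C9 go along with the barrier here?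

Among the four members, in every pair that differs in both, the lower barrier in electronic energy above the separated molecules at ωB97M-V/def2-TZVP//B3LYP-D3(BJ)/def2-SVP in the gas phase goes with the more negative charge on C9 at the transition state.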